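`C1[C@@H]2O/[C:9](=[N:2]\[CH3:1])[C@H]12`

Let us start with the bonds. C1-H1 breaks and N2-H1 forms: that is all the drawn structures ask of the σ bonds in this step. Look at the reaction as a whole, `C1[C@@H]2O/[C:9](=[N:2]\[CH3:1])[C@H]12>>C1[C@@H]2[O+]=[C:9]([NH:2][CH2-:1])[C@H]12`. In the reactant `[CH3:1]/[N:2]=[C:9]1\O[C@H]2C[C@@H]12` a methyl group sits on the imine nitrogen N2, and N2 is doubly bonded to C9, a ring carbon that also carries the ring oxygen. What does H1 do? It leaves the methyl carbon C1 and lands on the neighbouring atom N2. In the product `[CH2-:1][NH:2][C:9]1=[O+][C@H]2C[C@@H]12` C1 is drawn as a carbon with a negative formal charge, the ring oxygen is drawn with a positive one, and the double bond is now drawn between C9 and that oxygen. N2-C9 drops to a single bond.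

Which atoms are in play at the saddle point? C1, N2 and H1 form a three-membered ring there, and the changing bond N2-C9 lies outside that ring.

Now the question you have to ask of any barrier in a paper: a barrier at which level? How high is this one, and how does the number differ when the level is exchanged on the same set of optimised structures? You need the convention before any energy: the level is B3LYP-D3(BJ)/def2-SVP in the gas phase and the energies are given in electronic energy, unless something else is named; a barrier is counted from the minimum at the reactant end of the path.

Take the geometry's own level to begin. The hydrogen shift shows a 79.0 kcal/mol barrier in electronic energy above the minimum at the reactant end of the path at B3LYP-D3(BJ)/def2-SVP in the gas phase. The product end comes with a reaction energy in electronic energy between the minima at the two ends of the path at B3LYP-D3(BJ)/def2-SVP in the gas phase that comes to 46.1 kcal/mol.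

What happens when the dispersion term is left out? The computed answer is a 78.9 kcal/mol barrier in electronic energy above the minimum at the reactant end of the path at B3LYP/def2-SVP//B3LYP-D3(BJ)/def2-SVP in the gas phase. Put side by side, at B3LYP-D3(BJ)/def2-SVP, in electronic energy, the D3(BJ) dispersion term moves the barrier, counted from the minimum at the reactant end of the path, by 0.1 kcal/mol, which counts as about the same.

Next in line is another level, a single point on those structures. Here you find an 82.6 kcal/mol barrier in electronic energy above the minimum at the reactant end of the path at M06-2X/def2-TZVP//B3LYP-D3(BJ)/def2-SVP in the gas phase. Against the geometry's own level, in electronic energy in the gas phase, the change from B3LYP-D3(BJ)/def2-SVP to M06-2X/def2-TZVP//B3LYP-D3(BJ)/def2-SVP raises the barrier, counted from the minimum at the reactant end of the path, by 3.6 kcal/mol. For the two minima, this level has a reaction energy in electronic energy between the minima at the two ends of the path at M06-2X/def2-TZVP//B3LYP-D3(BJ)/def2-SVP in the gas phase that comes to 51.1 kcal/mol.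

One level remains. What does it make of the same hydrogen shift? The single points yield an 83.8 kcal/mol barrier in electronic energy above the minimum at the reactant end of the path at ωB97M-V/def2-TZVP//B3LYP-D3(BJ)/def2-SVP in the gas phase. They also yield a reaction energy in electronic energy between the minima at the two ends of the path at ωB97M-V/def2-TZVP//B3LYP-D3(BJ)/def2-SVP in the gas phase that comes to 52.8 kcal/mol. And the shift of the barrier: in electronic energy in the gas phase, the change from B3LYP-D3(BJ)/def2-SVP to ωB97M-V/def2-TZVP//B3LYP-D3(BJ)/def2-SVP raises the barrier, counted from the minimum at the reactant end of the path, by 4.8 kcal/mol.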